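`CNC(=O)[C:2](/[CH:6]=[CH:9]\[CH:3]=[CH2:5])=[CH2:8]>>CNC(=O)[C:2]1=[CH:6][CH:9]=[CH:3][CH2:5][CH2:8]1`

`OC[C:2](/[CH:6]=[CH:9]\[CH:3]=[CH2:5])=[CH2:8]>>OC[C:2]1=[CH:6][CH:9]=[CH:3][CH2:5][CH2:8]1`

The pair shown is made of two reactions of a single class: from left to right as drawn, a 6 pi electrocyclic ring closure each time.

Both the methylcarbamoyl member and the hydroxymethyl member are built on the same six labelled carbon atoms, which run C8, C2, C6, C9, C3, C5 in that order in each. On the left-hand side of each reaction these six atoms form an open chain with three double bonds, and C8 and C5 are its two methylene ends. The right-hand side of each reaction is a six-membered carbon ring with two double bonds. The bond changes between the two sides are the same in both members. C5-C8 forms, joining the two methylene ends, and this new bond closes the ring. C3-C9 rises to a double bond, and C6-C2 rises to a double bond. C5-C3 drops to a single bond, C9-C6 drops to a single bond, and C2-C8 drops to a single bond. The one group that differs stands on C2: the methylcarbamoyl member carries a methylcarbamoyl group there, bound through its carbonyl carbon, and the hydroxymethyl member carries a hydroxymethyl group there, bound through its methylene carbon. On each side the group sits directly on an atom whose bonds change, a chain atom on the left-hand side and a ring atom on the right-hand side.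

For both members the reaction energy is taken between the reactant and the product, each at its lowest located minimum, right-hand side less left-hand side; the same structures, those optimised at B3LYP-D3(BJ)/def2-SVP, are used at both levels; a difference of 1.0 kcal/mol or less is too close to call; above that, the lower reaction energy is the more negative or less positive one; gas phase and electronic energy are common to the four reaction energies. At B3LYP/def2-SVP, -21.5 kcal/mol is computed as the reaction energy of the methylcarbamoyl member, -19.3 kcal/mol as that of the hydroxymethyl member: a difference of 2.2 kcal/mol, and the methylcarbamoyl member lies lower. The reaction energies at B3LYP-D3(BJ)/def2-SVP are -21.5 kcal/mol (the methylcarbamoyl member) and -20.1 kcal/mol (the hydroxymethyl member), so that the methylcarbamoyl member lies 1.4 kcal/mol lower. The difference, the hydroxymethyl member's reaction energy less the methylcarbamoyl member's, is what a formal exchange would cost or give: the hydroxymethyl member's reaction forwards together with the methylcarbamoyl member's backwards. The shifts from B3LYP/def2-SVP to B3LYP-D3(BJ)/def2-SVP are 0.0 kcal/mol (the methylcarbamoyl member) and -0.8 kcal/mol (the hydroxymethyl member); with its sign, the difference is +2.2 kcal/mol before and +1.4 kcal/mol after the change, 0.8 kcal/mol apart. The count for this class covers 108 pairs built from 88 reactions: signs aside, the median is 1.0 kcal/mol for a reaction energy's shift and 0.4 kcal/mol for a difference's change, and 1.0 kcal/mol bounds the change in eight pairs out of ten; ranking is possible at B3LYP/def2-SVP for 78 pairs: at B3LYP-D3(BJ)/def2-SVP the ranking comes out the same in 75, opposite in none, too close to call in 3; that count includes this pair. For a pair of the class that was not counted, the difference at B3LYP/def2-SVP is kept as the estimate at B3LYP-D3(BJ)/def2-SVP, with 1.0 kcal/mol either way covering eight cases out of ten; the lower member stays the lower in 75 of 78 pairs that can be ranked; one reaction energy alone shifts by 1.0 kcal/mol in the median, at least double the 0.4 kcal/mol of a difference; what is measured is the change of level, not the error of either level. The rule, applied to this pair, misses by 0.8 kcal/mol, within the 1.0 kcal/mol allowed; at B3LYP/def2-SVP as at B3LYP-D3(BJ)/def2-SVP, the lower reaction energy belongs to the methylcarbamoyl member.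

How often such an estimate holds was counted on some computed cases of the class; for further cases it may hold less often.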